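In `C=[C:4]1[O:8][C:3](=O)[C@@:2]1(C)c1ccccn1>>C=[C:4]=[C:2](C)c1ccccn1.O=[C:3]=[O:8]` the bonds that have to break are C2-C3 and O8-C4. The step drawn here, read from left to right, is a loss of carbon dioxide from a 4-alkylidene beta-lactone to an allene. The reactant `C=[C:4]1[O:8][C:3](=O)[C@@:2]1(C)c1ccccn1` contains a four-membered ring of C2, C3, O8 and C4. C3 is the carbonyl carbon of this ring: it is singly bonded to O8 and C2 and doubly bonded to an oxygen outside the ring. C4 is singly bonded to O8 and C2 and carries an exocyclic methylene group through a double bond. C2 is a quaternary stereocentre: besides its ring bonds to C3 and C4, it bears a methyl group and a pyridine ring, attached through the ring carbon next to the pyridine nitrogen. The two bonds to be broken share no atom, and their cleavage splits the ring into two molecules. In the allene `C=[C:4]=[C:2](C)c1ccccn1`, C2-C4 rises to a double bond, and C4 now bears two double bonds, one to C2 and one to the methylene carbon. In `O=[C:3]=[O:8]`, C3-O8 rises to a double bond, and C3 now bears two doubly bonded oxygens. Barriers from the reactant at its lowest located minimum, in electronic energy, in the gas phase, on geometries optimised at B3LYP-D3(BJ)/def2-SVP. At B3LYP-D3(BJ)/def2-SVP this step's barrier is 47.6 kcal/mol, at ωB97M-V/def2-TZVP 51.4 kcal/mol: a move by +3.8 kcal/mol. For that change the class's median is +3.9 kcal/mol over 60 steps computed alike; eight of ten lie between +3.3 kcal/mol and +4.5 kcal/mol; this step lies inside that span. A next step of this class computed alike: its barrier at B3LYP-D3(BJ)/def2-SVP plus the class's median, give or take 0.6 kcal/mol, is what to expect at ωB97M-V/def2-TZVP: it held in eight of ten or more of these steps. If nothing is added, this step's barrier at B3LYP-D3(BJ)/def2-SVP is 3.8 kcal/mol off the one at ωB97M-V/def2-TZVP; the sum with the median, 51.5 kcal/mol, is 0.1 kcal/mol off, within the allowance. The 60 steps counted include this step.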